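`N#Cc1ccc([N:9]=[N+:7]=[N-:6])cc1.C/[CH:4]=[CH:3]\OC(F)(F)F`

I start with the ring of five reacting atoms, N9, N7, N6, C4 and C3, in this drawing: `N#Cc1ccc([N:9]=[N+:7]=[N-:6])cc1.C/[CH:4]=[CH:3]\OC(F)(F)F>>C[C@H:4]1[N:6]=[N:7][N:9](c2ccc(C#N)cc2)[C@H:3]1OC(F)(F)F`. As drawn, from left to right, this step is a 1,3-dipolar cycloaddition of an azide to an alkene. I read the partners now. N9 carries the benzene ring, and that ring holds a cyano group opposite the nitrogen. N6 is the terminal nitrogen of the chain. C3 carries the oxygen of the trifluoromethoxy group, and C4 carries the methyl group. Two new bonds close the ring: N9-C3 forms, and N6-C4 forms. C3-C4 drops to a single bond. N9-N7 drops to a single bond too. That much I take from the drawing.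

Now the open questions. How high is the saddle point? Which kind of energy do I quote? From what zero do I count? Does one saddle point carry one number or several?

I fix my convention: energies are given in electronic energy at ωB97M-V/def2-TZVP//B3LYP-D3(BJ)/def2-SVP in the gas phase and a barrier is counted from the separated molecules, unless something else is named. On that footing, the calculation gives the step a barrier that comes to 21.0 kcal/mol in electronic energy above the separated molecules at ωB97M-V/def2-TZVP//B3LYP-D3(BJ)/def2-SVP in the gas phase. That is my base number.

I move to the next kind of energy. Zero-point energy is the vibrational energy that a molecule keeps even in its lowest state. That term brings a barrier that comes to 21.9 kcal/mol in electronic energy with zero-point energy above the separated molecules at ωB97M-V/def2-TZVP//B3LYP-D3(BJ)/def2-SVP in the gas phase. Enthalpy is my next stop, and there I write down a barrier that comes to 21.4 kcal/mol in enthalpy above the separated molecules at ωB97M-V/def2-TZVP//B3LYP-D3(BJ)/def2-SVP in the gas phase. Free energy comes next, with a barrier that comes to 34.6 kcal/mol in free energy (harmonic, 1 atm) above the separated molecules at ωB97M-V/def2-TZVP//B3LYP-D3(BJ)/def2-SVP in the gas phase. Then I change the treatment of low modes, and I note a barrier that comes to 36.1 kcal/mol in free energy (low modes after Grimme, 1 atm) above the separated molecules at ωB97M-V/def2-TZVP//B3LYP-D3(BJ)/def2-SVP in the gas phase. The standard state is the last thing to change. The harmonic treatment now carries a barrier that comes to 32.8 kcal/mol in free energy (harmonic, 1 M) above the separated molecules at ωB97M-V/def2-TZVP//B3LYP-D3(BJ)/def2-SVP in the gas phase. The low-mode treatment now carries a barrier that comes to 34.2 kcal/mol in free energy (low modes after Grimme, 1 M) above the separated molecules at ωB97M-V/def2-TZVP//B3LYP-D3(BJ)/def2-SVP in the gas phase.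

Now the zero. Two partners can start apart, or they can start in the complex that they form. I take the complex next, and the step has a barrier that comes to 26.4 kcal/mol in electronic energy above the complex of the two partners at ωB97M-V/def2-TZVP//B3LYP-D3(BJ)/def2-SVP in the gas phase. I check the gap between the two zeros at the geometry level: counted from the complex of the two partners the barrier in electronic energy at B3LYP-D3(BJ)/def2-SVP in the gas phase is 7.9 kcal/mol higher than counted from the separated molecules. One caution: in a basis of this size each partner borrows the other's basis functions once the two are close, which lowers the complex and the transition state by a few kcal/mol against the separated molecules (basis-set superposition).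

Where does the step lead? I end at the closed ring. The step has a -22.9 kcal/mol reaction energy in electronic energy between the minima at the two ends of the path at B3LYP-D3(BJ)/def2-SVP in the gas phase. The path has a -28.1 kcal/mol reaction energy in electronic energy between the minima at the two ends of the path at ωB97M-V/def2-TZVP//B3LYP-D3(BJ)/def2-SVP in the gas phase.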